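`[Cl:6][C:7][Cl:2].CC(=O)OCC(C)(C)[C:1]#[CH:9]>>CC(=O)OCC(C)(C)[C:1]1=[CH:9][C:7]1([Cl:6])[Cl:2]`

`[Cl:6][C:7][Cl:2].CC(C)(C(F)(F)F)[C:1]#[CH:9]>>CC(C)(C(F)(F)F)[C:1]1=[CH:9][C:7]1([Cl:6])[Cl:2]`

One class holds both reactions shown: taken from left to right as drawn, either one is an addition of a singlet carbene to an alkyne (a cyclopropene forms).

Both reactions share one reacting core. On each left-hand side stand two separate molecules: dichlorocarbene, whose C7 carries Cl6 and Cl2, and a terminal alkyne whose triple bond joins C1 to C9, with a hydrogen on C9. C1 carries a quaternary carbon that has no label, and two methyl groups stand on that carbon in both members. Each right-hand side holds one molecule, a cyclopropene with a three-membered ring. The ring atoms are C1, C9 and C7. The right-hand side has two bonds that the left-hand side lacks, C7-C9 and C7-C1. No bond is gone as drawn: C9-C1, triple on the left-hand side, is a double bond in the ring on the right-hand side.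

The one group that is changed stands on the unlabelled quaternary carbon. In the acetoxymethyl member it is the acetoxymethyl group, joined through its methylene carbon, whose oxygen bears an acetyl group; in the trifluoromethyl member it is the trifluoromethyl group, joined through its carbon. On both sides of each reaction this group sits next to C1: on the carbon bonded to C1, and on no atom whose bonds change.

Either member's reaction energy is a difference between the separate, relaxed molecules of the two sides: right-hand side less left-hand side; two reaction energies within 1.0 kcal/mol of each other are too close to call; otherwise the more negative one is named as the lower; the reaction energies compared are electronic ones, from the single level B3LYP-D3(BJ)/def2-SVP; reactants and products keep their gas-phase structures, and the solvent model is applied to these in a single-point calculation. The acetoxymethyl member's reaction energy in the gas phase amounts to -76.6 kcal/mol, the trifluoromethyl member's to -74.4 kcal/mol; the two differ by 2.2 kcal/mol, with the acetoxymethyl member the lower. In a conductor-like polarizable continuum model of acetonitrile the reaction energy of the acetoxymethyl member is -76.1 kcal/mol and that of the trifluoromethyl member -73.3 kcal/mol; the two differ by 2.8 kcal/mol, with the acetoxymethyl member the lower. The difference, the trifluoromethyl member's reaction energy less the acetoxymethyl member's, is itself a reaction energy: that of a formal exchange, the trifluoromethyl member's reaction run forwards and the acetoxymethyl member's run backwards. The acetoxymethyl member's reaction energy shifts by +0.5 kcal/mol between the gas phase and the conductor-like model of acetonitrile; the trifluoromethyl member's shifts by +1.1 kcal/mol; the difference was +2.2 kcal/mol and becomes +2.8 kcal/mol: a change of 0.6 kcal/mol. In this class, where 177 pairs of 135 reactions are counted, this change of medium shifts a reaction energy by 0.4 kcal/mol and the difference within a pair by 0.3 kcal/mol, median sizes; in eight pairs out of ten the difference changes by at most 0.7 kcal/mol; for the 79 pairs that can be ranked in the gas phase, the ranking in the conductor-like model of acetonitrile is the same in 67, reversed in none and too close to call in 12; this pair is part of that count. If the pair is a new one of this class, carry the difference in the gas phase over unchanged; eight times out of ten the difference in the conductor-like model of acetonitrile lies within 0.7 kcal/mol of that; the ranking is kept in 67 of 79 ranked pairs; for a single reaction energy the median shift is 0.4 kcal/mol, above the difference's 0.3 kcal/mol yet under two times that; whether the continuum model is right in itself, these counts do not say. Held against that rule, this pair's difference changes by 0.6 kcal/mol, within the rule's 0.7 kcal/mol; and the acetoxymethyl member keeps the lower reaction energy from the gas phase to the conductor-like model of acetonitrile.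

How often such an estimate holds was counted on some computed cases of the class; for further cases it may hold less often.

On the same geometries the more reliable ωB97M-V/def2-TZVP gives gas-phase reaction energies of -69.5 kcal/mol for the acetoxymethyl member and -68.4 kcal/mol for the trifluoromethyl member.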